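The question: for the step `O=[N+]([O-])[C:4](=[CH2:7])[CH2:6][CH2:3][C:5]([N+](=O)[O-])=[CH2:8]>>O=[N+]([O-])[C:4]([CH2:7][CH2:8][C:5]([N+](=O)[O-])=[CH2:3])=[CH2:6]`, which bonds change, what shape do the reacting atoms take at the saddle point, and how high is the barrier in each surrounding computed?

C7-C8 has to be made, joining the two methylene ends, and C6-C3 has to be broken, separating the two inner methylene groups. Reading the reactant from one end, C7 is a methylene end, double-bonded to C4. C4 bears a nitro group and is bonded to C6, C6 is bonded to C3, and C3 is bonded to C5. C5 bears another nitro group and is double-bonded to C8, the other methylene end. Each nitro group is drawn with a positive nitrogen and a negative oxygen. The six carbons thus make an open chain with a double bond at each end, and C7 and C8 are the two atoms that meet. At the saddle point the six reacting carbons form a ring of six atoms, in a chair shape.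

The double bonds have to shift as well: C7-C4 drops to a single bond and C5-C8 drops to a single bond, and C4-C6 rises to a double bond and C3-C5 rises to a double bond. One bond forms, one bond breaks, and the chain keeps two double bonds. In the product, C6 and C3 are the methylene ends, and C7 and C8 are the inner methylene groups, bonded to each other. Each nitro group stays on its carbon, C4 or C5, and no bond to nitrogen changes. Without the labels the product is drawn as `C=C(CCC(=C)[N+](=O)[O-])[N+](=O)[O-]`, identical to the reactant `C=C(CCC(=C)[N+](=O)[O-])[N+](=O)[O-]`: the step turns the molecule into a copy of itself with its atoms exchanged.

No structure was relaxed in a solvent: each number there rests on single points at the gas-phase geometries and is set against the gas phase; energies are electronic, at B3LYP-D3(BJ)/def2-SVP, the barrier counted from the minimum at the reactant end of the path; 0.5 kcal/mol or less counts as about the same. The reactant end of the path is the open chain with C6-C3 in place. For this step the calculation finds a barrier of 22.9 kcal/mol in the gas phase. The conductor-like model lowers the barrier by 2.7 kcal/mol in acetonitrile and lowers it by 1.5 kcal/mol in toluene. SMD lowers the barrier by 4.2 kcal/mol in acetonitrile and lowers it by 2.5 kcal/mol in toluene. For acetonitrile SMD leaves the barrier 1.5 kcal/mol below the conductor-like model's, the larger of the two gaps between the models. Charges are IAO charges. The labelled atoms are the six chain carbons C7, C4, C6, C3, C5 and C8, at which C7-C8 forms, C6-C3 breaks, C7-C4 drops to a single bond, C5-C8 drops to a single bond, C4-C6 rises to a double bond and C3-C5 rises to a double bond. At the transition state the labelled atoms bear about as much charge, signs aside, as at the reactant end of the path. Take 100 steps computed alike whose labelled atoms bear about as much charge, signs aside, at the transition state: acetonitrile in the conductor-like model lowers the barrier in 51 of them, leaves it about the same in 33 and raises it in 16; this step is among the 51 with the lower barrier; in SMD acetonitrile lowers this step's barrier. This step's gas-phase barrier is better taken from ωB97M-V/def2-TZVP, which on the same geometries gives 30.1 kcal/mol.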